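The fluoro member: `O=[C:4]=[CH:6]F.C1CC([CH:5]=[O:3])C1>>O=[C:4]1[C@H:6](F)[C@@H:5](C2CCC2)[O:3]1`. The methyl member: `C[CH:6]=[C:4]=O.C1CC([CH:5]=[O:3])C1>>C[C@@H:6]1[C:4](=O)[O:3][C@H:5]1C1CCC1`. Read from left to right, both reactions drawn here are of one class: each is a [2+2] cycloaddition of a ketene with a carbonyl compound to a beta-lactone.

Same in both: the aldehyde partner, a cyclobutane ring carrying one formyl group, and the ketene skeleton. In the aldehyde, C5 is the carbonyl carbon, bonded to the ring, and O3 is its oxygen. In the ketene, C4 is the central carbon, double-bonded to its own oxygen and to C6. The fluoro member and the methyl member form the same two bonds: C6-C5 forms and C4-O3 forms. C6-C4 drops to a single bond, and C5-O3 drops to a single bond. The oxygen on C4 remains a carbonyl oxygen. The one difference is the group on C6: a fluorine atom in the fluoro member, a methyl group in the methyl member. Note for later: C6 is itself a reacting atom, one end of the new C6-C5 bond, and the changed group sits directly on it. C6 also keeps its hydrogen in both. Each product is a beta-lactone, with a four-membered ring. Going round that ring: O3, C4, C6, C5. C4 holds the carbonyl oxygen, C6 holds the fluorine atom or the methyl group, and C5 holds a hydrogen and the intact cyclobutane ring.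

Two barriers that lie 1.0 kcal/mol or less apart count as too close to call; each structure is the one optimised in the gas phase, with the solvent model added by a single-point calculation; both members' barriers are counted from the separated molecules; electronic energy and the level B3LYP-D3(BJ)/def2-SVP apply to every barrier here. In the gas phase one finds a barrier of 6.4 kcal/mol for the fluoro member and of 17.5 kcal/mol for the methyl member: the two lie 11.1 kcal/mol apart, and the fluoro member has the lower barrier. The barriers in a conductor-like polarizable continuum model of acetonitrile are 5.6 kcal/mol for the fluoro member and 16.8 kcal/mol for the methyl member: the fluoro member has the lower barrier, by 11.2 kcal/mol. The change from the gas phase to the conductor-like model of acetonitrile moves the fluoro member's barrier by -0.8 kcal/mol and the methyl member's by -0.7 kcal/mol; taken as the methyl member's barrier less the fluoro member's, the gap is +11.1 kcal/mol in the gas phase and +11.2 kcal/mol in the conductor-like model of acetonitrile, a move of 0.1 kcal/mol. Across 455 counted pairs of 355 reactions in this class, 0.9 kcal/mol is the median size of a barrier's move and 0.7 kcal/mol that of a gap's; eight of ten gaps move by 1.5 kcal/mol or less; the order that is called in the gas phase, in 332 pairs, stands in the conductor-like model of acetonitrile in 306, is turned round in 5 and is too close to call in 21; this pair is among those counted. If a further pair of this class is in question, the gap in the conductor-like model of acetonitrile is usually found within 1.5 kcal/mol of the gap in the gas phase; the barriers themselves move somewhat further: 0.9 kcal/mol in the median against 0.7 kcal/mol, less than twice as far; none of these numbers says how accurate the continuum model is. Here the gap moves by 0.1 kcal/mol, which is within the allowance of 1.5 kcal/mol; the pair's order holds: the fluoro member has the lower barrier in the gas phase and in the conductor-like model of acetonitrile.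

How often such an estimate holds was counted on some computed cases of the class; for further cases it may hold less often.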